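What sits on the reacting atoms in `[N-:9]=[N+:4]=[O:2].COC(=O)[C:3](OC(C)=O)=[CH2:6]>>COC(=O)[C@:3]1(OC(C)=O)[O:2][N:4]=[N:9][CH2:6]1`? C3 carries a methyl ester group and an acetoxy group, the latter bound through its oxygen, and is doubly bonded to C6, a methylene end with two hydrogens. O2 is the terminal oxygen of the three-atom chain O2, N4, N9; as drawn, N4 bears a positive formal charge and N9 a negative one.

As drawn, from left to right, this step is a 1,3-dipolar cycloaddition of nitrous oxide to an alkene.

What are the molecules on each side? On the left stand nitrous oxide, `[N-:9]=[N+:4]=[O:2]`, and the substituted alkene `[CH2:6]=[C:3](OC(C)=O)C(=O)OC`. On the right stands one molecule, `COC(=O)[C@@:3]1(OC(C)=O)[CH2:6][N:9]=[N:4][O:2]1`, with no formal charges: a ring of five atoms, running O2, N4, N9, C6, C3, with a nitrogen-nitrogen double bond in it.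

Which bonds are new? Two bonds form: O2-C3, which joins the oxygen end of the chain to the carbon bearing both groups, and N9-C6, which joins the nitrogen end to the methylene carbon.

Which bonds are gone? None breaks as drawn. O2-N4 drops to a single bond, and C3-C6 drops to a single bond.

What does C3 hold on the product side? Its four partners are O2, C6, the ester carbon and the acetoxy oxygen, and it is drawn as a stereocentre of one configuration.

The two levels differ in how the energy is computed, not in the structures: the geometries are those of B3LYP-D3(BJ)/def2-SVP; the comparison is of electronic energies in the gas phase; each reaction energy is taken between the separate, relaxed molecules of the two sides.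

This step's reaction energy is -9.3 kcal/mol at B3LYP-D3(BJ)/def2-SVP and -5.3 kcal/mol at B3LYP-D3(BJ)/def2-TZVP; that is a shift of +4.0 kcal/mol.

For this class (152 counted steps), shifts run from +3.4 kcal/mol to +4.7 kcal/mol in eight cases of ten, with a median of +4.0 kcal/mol; among those counted, this step lies inside that span.

As to a further step of the class, its reaction energy at B3LYP-D3(BJ)/def2-SVP plus 4.0 kcal/mol stands for the one at B3LYP-D3(BJ)/def2-TZVP, with a margin of 0.7 kcal/mol (how far that span reaches from its median); it is the shift's spread that the margin measures: how near either level comes to the true value is another matter.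

Worked on this step, -9.3 kcal/mol plus 4.0 kcal/mol makes -5.3 kcal/mol: the value at B3LYP-D3(BJ)/def2-TZVP, to the tenth. With the geometries unchanged, a better level, ωB97M-V/def2-TZVP, gives this step a reaction energy of -14.6 kcal/mol.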